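`C[C:2]1(C)[O:1][CH:8]=[C:9]1c1ccc(Cl)cc1>>C[C:2](C)=[C:9](c1ccc(Cl)cc1)[CH:8]=[O:1]`

`CCC(=O)[C:9]1=[CH:8][O:1][C:2]1(C)C>>CCC(=O)[C:9]([CH:8]=[O:1])=[C:2](C)C`

The two reactions drawn here belong to one class: read from left to right, each is a four-electron ring opening of a 2H-oxete.

What stays the same in both reactions is the ring and the bond that opens it. Each starting molecule is a four-membered ring of one oxygen and three carbons, with one carbon-carbon double bond in it. Around that ring the atoms run O1, C2, C9, C8 and back to O1. C2 carries two methyl groups, C8 carries one hydrogen, and C8-C9 is the ring's double bond. O1-C2 breaks. As drawn, O1-C8 rises to a double bond, C9-C2 rises to a double bond, and C8-C9 drops to a single bond. The one group that changes sits on C9. In the 4-chlorophenyl member, C9 carries a benzene ring with chlorine at the para position. In the propanoyl member, C9 carries the carbonyl carbon of a propanoyl group, a ketone with an ethyl end. C9 stands next to C2, an end of the bond that breaks, and next to C8. Each product is an open-chain aldehyde: C8 and O1 form the aldehyde group on C9, and C9 is doubly bonded to C2, which keeps its two methyl groups. The product of the propanoyl member has its ketone on C9 as well, and the product of the 4-chlorophenyl member has its aryl ring there.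

Both members' barriers are counted from the reactant at its lowest located minimum; at 1.0 kcal/mol or less a gap counts as too close to call; the energies at both levels rest on the geometries optimised at B3LYP-D3(BJ)/def2-SVP; every barrier below is an electronic energy in the gas phase. The barriers at M06-2X/def2-TZVP are 30.7 kcal/mol for the 4-chlorophenyl member and 26.1 kcal/mol for the propanoyl member; the propanoyl member's is the lower by 4.6 kcal/mol. At ωB97M-V/def2-TZVP the barrier is 28.2 kcal/mol for the 4-chlorophenyl member and 23.5 kcal/mol for the propanoyl member, a gap of 4.7 kcal/mol with the propanoyl member as the lower. Set against M06-2X/def2-TZVP, ωB97M-V/def2-TZVP moves the 4-chlorophenyl member's barrier by -2.5 kcal/mol and the propanoyl member's by -2.6 kcal/mol; the gap, the propanoyl member's barrier less the 4-chlorophenyl member's, goes from -4.6 kcal/mol to -4.7 kcal/mol: a move of 0.1 kcal/mol. With 368 pairs of 264 reactions of this class counted, by size, the median move is 2.6 kcal/mol for a barrier and 0.2 kcal/mol for a gap, and eight gaps of ten move by 0.4 kcal/mol or less; of the 296 pairs whose gap is called at M06-2X/def2-TZVP, the order is kept at ωB97M-V/def2-TZVP by 288, turned round by none and too close to call for 8; this pair is one of those counted. As for a further pair of this class, the gap at ωB97M-V/def2-TZVP is estimated as the gap at M06-2X/def2-TZVP, plus or minus 0.4 kcal/mol in eight cases of ten; against a gap's 0.2 kcal/mol, a barrier's own median move is 2.6 kcal/mol: twice as much or more; these numbers leave aside how near either level comes to the truth. With 0.1 kcal/mol, the move of this pair's gap lies within the 0.4 kcal/mol that eight of ten keep; the pair's order holds: the propanoyl member has the lower barrier at M06-2X/def2-TZVP and at ωB97M-V/def2-TZVP.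

How often such an estimate holds was counted on some computed cases of the class; for further cases it may hold less often.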